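Question: which bonds does the step `C[N+:5](=[CH2:7])[N-:1]C(=O)C(F)(F)F.C/[CH:9]=[CH:2]\CC#N>>C[N:5]1[CH2:7][C@@H:9](C)[C@@H:2](CC#N)[N:1]1C(=O)C(F)(F)F` make and break, between which labelled atoms, and what sits at the reacting atoms?

The step drawn here, read from left to right, is a 1,3-dipolar cycloaddition of an azomethine imine to an alkene.

The bonds to be made are C7-C9 and N1-C2, and these two new bonds join the two molecules of the left side. C7-N5 drops to a single bond. C9-C2 drops to a single bond. No bond breaks outright, and each of these four atom pairs stays linked on the product side.

On the left, the azomethine imine is an open three-atom chain of C7, N5 and N1, drawn with a positive formal charge on N5 and a negative formal charge on N1. Its partner is an open-chain alkene, drawn cis across C9 and C2.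

At the reacting atoms of the dipole, C7 is a methylene end and N1 carries the trifluoroacetyl group through its amide carbon. At the reacting atoms of the alkene, C9 carries a methyl group and C2 carries a cyanomethyl group, and each of these two carbons bears one hydrogen.

On the right stands one molecule, a saturated five-membered ring of N1, N5, C7, C9 and C2, a pyrazolidine with no formal charges. C9 and C2 are stereocentres in this ring, each drawn with a defined configuration.

The class is one in which two molecules become one; a reaction energy here is the product side's energy less the reactant side's, taken between the separate, relaxed molecules of the two sides; everything here is at B3LYP-D3(BJ)/def2-SVP in the gas phase, the geometries and harmonic frequencies too. In electronic energy the reaction energy is -45.8 kcal/mol, with zero-point energy -40.8 kcal/mol: this step's correction comes to +5.0 kcal/mol. The correction is a change in zero-point energy, the energy that every vibration keeps even at absolute zero: where two molecules join, part of their translation and rotation turns into new vibrations, which add to the product side's zero-point energy. For the 22,029 computed steps of whatever class in which two molecules become one, the largest with 28 non-hydrogen atoms, the median correction is +4.5 kcal/mol, four in five from +3.4 kcal/mol to +5.6 kcal/mol; for a similar step of a class not counted here: add 4.5 kcal/mol to its electronic reaction energy; margin 1.1 kcal/mol. That count is mostly of cycloadditions, though, and a whole class of any kind can lie outside its margin. In this one class 238 steps are counted: median correction +4.7 kcal/mol, four fifths of them between +4.3 kcal/mol and +5.1 kcal/mol; this step lies inside that range. The class's rule gives a further step's reaction energy with zero-point energy as its electronic reaction energy plus 4.7 kcal/mol, give or take 0.4 kcal/mol (how far that range reaches from its median); the two margins come from how far the corrections scatter; the error of the level itself is in neither. For this step the count of molecules alone leads to -41.3 kcal/mol, the calculation to -40.8 kcal/mol: a gap of 0.5 kcal/mol, inside the count's margin of 1.1 kcal/mol. The class's rule, worked likewise: -45.8 kcal/mol plus 4.7 kcal/mol gives -41.1 kcal/mol, 0.3 kcal/mol from the computed -40.8 kcal/mol, inside the class's margin of 0.4 kcal/mol; the nearer estimate is the class's.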